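A: Which bonds change when this allylic amine oxide rearranges, and what barrier belongs to the step?

B: Start from the drawing: `C[N+:8](C)([O-:6])[CH2:1]/[CH:5]=[CH:2]/c1ccccc1>>C[N:8](C)[O:6][C@H:2](c1ccccc1)[CH:5]=[CH2:1]`. In the reactant, N8 bears two methyl groups, O6 and the methylene carbon C1. It carries a formal positive charge, and O6, bonded to N8 alone, carries a formal negative charge. C1 is joined to C5, and C5 is double-bonded to C2, which bears the phenyl ring and one hydrogen.

The step drawn here, read from left to right, is a [2,3]-Meisenheimer rearrangement of an allylic amine oxide.

The reacting atoms form a chain of five: O6, N8, C1, C5 and C2. Its two ends, O6 and C2, are unbonded in the reactant. The new bond C2-O6 forms, and C1-N8 breaks. Along the carbon chain, C2-C5 drops to a single bond and C5-C1 rises to a double bond. In the product, C2 is a stereocentre bearing O6, and C1 is the methylene end of a terminal double bond. N8 and O6 carry no formal charge.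

The two barriers are taken from the reactant at its lowest located minimum; one level serves throughout, B3LYP-D3(BJ)/def2-SVP in the gas phase, for geometries and harmonic frequencies too; in this class one molecule passes through the saddle point.

A barrier with zero-point energy is the electronic barrier plus the change in the energy that vibrations retain at absolute zero.

This step has an electronic barrier of 10.7 kcal/mol; with zero-point energy it stands at 8.9 kcal/mol: a correction of -1.8 kcal/mol.

Four in five corrections among 91 counted steps of this class fall between -1.9 kcal/mol and -0.9 kcal/mol; the median is -1.5 kcal/mol; the step told here lies inside that range.

With 1.5 kcal/mol taken off, the electronic barrier met the barrier with zero-point energy within 0.6 kcal/mol in at least four of five counted steps; the same serves for a further step of the class.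

Here: 10.7 kcal/mol less 1.5 kcal/mol leaves 9.2 kcal/mol, against 8.9 kcal/mol computed: 0.3 kcal/mol apart, inside the margin.

How often such an estimate holds was counted on some computed cases of the class; for further cases it may hold less often.

B3LYP-D3(BJ)/def2-SVP puts this step's electronic barrier too low: on the same geometries ωB97M-V/def2-TZVP gives 22.5 kcal/mol.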